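`C[N-:2][N+:4]#[C:8]C(F)(F)F.CC(=O)O[C:6]1=[CH:7]CCC1`

A methyl group sits on N2 and a trifluoromethyl group sits on C8 of the three-atom chain N2, N4, C8 in `C[N-:2][N+:4]#[C:8]C(F)(F)F`. N2 carries the formal negative charge and N4 the formal positive charge, and N4 is joined to C8 by a triple bond. The other partner, `CC(=O)O[C:6]1=[CH:7]CCC1`, is a cyclopentene with a double bond between C7 and C6. C6 carries an acetoxy group through its oxygen, C7 carries one hydrogen, and each of the two has a ring methylene as its neighbour. The reaction as drawn is `C[N-:2][N+:4]#[C:8]C(F)(F)F.CC(=O)O[C:6]1=[CH:7]CCC1>>CC(=O)O[C@@:6]12CCC[C@@H:7]1[C:8](C(F)(F)F)=[N:4][N:2]2C`.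

The step drawn here, read from left to right, is a 1,3-dipolar cycloaddition of a nitrile imine to an alkene.

The two molecules end up as one neutral product, `CC(=O)O[C@@:6]12CCC[C@@H:7]1[C:8](C(F)(F)F)=[N:4][N:2]2C`, and the formal charges of the chain are gone. Two bonds are new on the product side: C8-C7 and N2-C6. No atom leaves, and no bond is gone outright. The C7-C6 double bond drops to a single bond, and the C8-N4 triple bond drops to a double bond. The new ring has five atoms, N2, N4, C8, C7 and C6, and it shares the C7-C6 bond with the carbocycle. In the product, C6 bears the acetoxy group, N2, C7 and a ring methylene, and C7 bears its hydrogen, C8, C6 and a ring methylene. Both are drawn as stereocentres. C8 holds the trifluoromethyl group, and N2 holds the methyl group.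

The geometries come from B3LYP-D3(BJ)/def2-SVP and stay the same at both levels; by reaction energy is meant the difference between the separate, relaxed molecules of the two sides; electronic energies in the gas phase are used throughout. The reaction energy of this step is -65.7 kcal/mol at B3LYP/def2-SVP, -76.3 kcal/mol at B3LYP-D3(BJ)/def2-SVP; the shift is -10.6 kcal/mol. Within the class, over 323 counted steps, the same change of level shifts the reaction energy by -7.1 kcal/mol in the median, by -9.2 kcal/mol to -5.6 kcal/mol in eight of ten; this step, one of those counted, lies under that span. With a further step of this class in hand, take 7.1 kcal/mol off the value at B3LYP/def2-SVP, and the result estimates its reaction energy at B3LYP-D3(BJ)/def2-SVP, allowing 2.1 kcal/mol, that span's farthest reach from its median; what the margin covers is the shift's spread among the counted steps, not the error of either level. On this step: -65.7 kcal/mol less 7.1 kcal/mol gives -72.8 kcal/mol, against -76.3 kcal/mol at B3LYP-D3(BJ)/def2-SVP; the difference, 3.5 kcal/mol, is outside the margin.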